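A: Seeing `c1c(C2(OCC(CO2)[C@H]2CCCC[N:1]2CCC[CH2:5][Br:8])c2ccccc2)cccc1>>[Br-:8].c1cc(C2(OCC([C@H]3CCCC[N+:1]34CCC[CH2:5]4)CO2)c2ccccc2)ccc1`, the forecaster reasoned that the lone pair on N1 would displace bromide from C5.

B: Read left to right, the step is a cyclisation in which an amine displaces bromide from its own chain. What would that demand of the molecule?

A: The forecaster reasoned that two neutral ends would become a cation and an anion, and it expected the gas phase to make that separation of charge costly.

B: What should ease the climb?

A: The forecaster argued that the four-carbon tether would hold C5 close to N1. It judged a five-membered closure to be the most favourable tether length. Little translational entropy should be lost, and only a few rotors should freeze. The amine was thought to be a good nucleophile, with its alkyl groups helping to carry the developing positive charge.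

B: And what should work against it?

A: The forecaster thought the branched ring carbon beside N1 would hinder the attack. The tether should also keep the angle at C5 somewhat short of straight. Bromide would be a good leaving group, but in the gas phase it could lean only on attraction to the nascent ammonium and on contacts with nearby hydrogens.

B: What did it picture for the two changing bonds?

A: The forecaster reasoned that the need for charge separation would leave Br8-C5 strongly stretched. It expected C5-N1 to be fairly advanced, and it thought the constrained ring would favour a slightly shorter forming bond than an open approach.

B: Now the calculation.

A: The neural network potential OrbMol v2 supplied the structures and energies. Gas-phase free energy (low modes treated after Grimme, at 298 K and 1 atm) is meant, counted from the path's first minimum.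

B: How high is the climb?

A: This ring closure has a barrier that comes to 25.2 kcal/mol. The blind forecast of 21.0 kcal/mol for the barrier was 4.2 kcal/mol too low. The barrier belongs to a single initial conformer.

B: And the balance between reactant and products?

A: The step comes with a -2.2 kcal/mol reaction energy between the path's two minima, where the products stay together as an ion pair.

B: Now the transition state itself.

A: GFN2-xTB yielded the Wiberg bond orders. The structure there carries a bond order of 0.34 for C5-N1 at the transition state and a bond order of 0.55 for Br8-C5.

B: What are the lengths of C5-N1?

A: The product has C5-N1 of length 1.51 Å at the path's product end. The saddle point has a C5-N1 length of 2.01 Å in the transition structure. The guess of 2.08 Å for C5-N1 proved 0.07 Å too long.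

B: And Br8-C5?

A: The reactant has Br8-C5 measuring 1.96 Å at the path's reactant end. The optimised saddle point shows a Br8-C5 separation of 2.48 Å in the transition structure. The guess of 2.52 Å for Br8-C5 proved 0.04 Å too long. The potential imitates ωB97M-V in def2-TZVPD.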